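`CO[CH:9]=[C:1]=O.CC(C)(C)OC[CH:6]=[O:4]`

The methoxy group sits directly on a reacting atom of the ketene. C9 carries that methoxy oxygen and one hydrogen, and it is double-bonded to C1, the central ketene carbon, which is double-bonded in turn to its own oxygen. This molecule is methoxyketene, `CO[CH:9]=[C:1]=O`. Its partner, `CC(C)(C)OC[CH:6]=[O:4]`, is an aliphatic aldehyde. C6 is the formyl carbon, with one hydrogen on it and a double bond to O4. Beside C6 stands a methylene carbon, and that methylene carries an ether oxygen with a tert-butyl group on it. The tert-butoxy group therefore sits one carbon away from the formyl carbon, while the methoxy group is bound to C9 itself.

Two new bonds link the molecules. C9-C6 forms, joining the end carbon of the ketene to the formyl carbon, and C1-O4 forms, joining the central ketene carbon to the formyl oxygen. In the same step, C9-C1 drops to a single bond and C6-O4 drops to a single bond.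

The product, `CO[C@H:9]1[C:1](=O)[O:4][C@H:6]1COC(C)(C)C`, is a beta-lactone. Its four-membered ring is made up of three carbons and one oxygen. Going round it, one meets C9, C1, O4 and C6, and then C9 again. C1 is now the lactone carbonyl carbon and keeps the oxygen it brought from the ketene as a double-bonded oxygen outside the ring. O4, once the aldehyde oxygen, is the ring oxygen. The methoxy group ends up on C9, next to the carbonyl carbon, and C9 keeps its hydrogen. The methylene carbon with its tert-butoxy group ends up on C6, next to the ring oxygen, and C6 keeps its hydrogen as well. These two substituted ring carbons are neighbours, and the product is drawn with a defined configuration at both.

This reaction's class has a card, which rests on 33 reactions of our own computing; each is, as drawn, a [2+2] cycloaddition of a ketene with a carbonyl compound to a beta-lactone, and has a path that joins its two ends; all of them pair a monosubstituted ketene with an aliphatic aldehyde, come from parent structures in which the group on the ketene's end carbon and the group on the methylene carbon beside the formyl group are varied, pair no halogen on the ketene's end carbon with a group bound through O, N, S or Se on that methylene carbon, and have 12 to 15 non-hydrogen atoms in all; of this reaction the same holds, and the card was counted without it. Energies are electronic energies at ωB97M-V/def2-TZVP//B3LYP-D3(BJ)/def2-SVP in the gas phase; a barrier counts from the separated molecules. The card's median barrier, 19.9 kcal/mol, serves as the estimate for this reaction; eight of ten of the card's barriers lie between 12.9 kcal/mol and 23.4 kcal/mol. How far such an estimate carries, the members show: left out in turn and given the median of the others, they are missed by 4.0 kcal/mol on the mean; for 30% of them the estimate lies within two kcal/mol. This reaction's barrier from the calculation itself is 11.7 kcal/mol. That lies under the lower end of the span of the card's middle eight tenths. The estimate is 8.2 kcal/mol too high; this miss is larger than the card's mean error, 4.0 kcal/mol. At the saddle point, C9-C6: between 2.22 Å and 2.47 Å in eight of ten of the card's reactions, 2.37 Å in their median, which is the estimate, 2.33 Å in the calculation, 0.04 Å apart; C1-O4: between 1.67 Å and 1.90 Å in eight of ten of the card's reactions, 1.75 Å in their median, which is the estimate, 1.97 Å in the calculation, 0.22 Å apart. Which of the two forming bonds is the longer, the estimate has right: C9-C6. As judged by how far its bonds have changed, the saddle point is early.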